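The azide `C[N:9]=[N+:8]=[N-:6]` is a chain of three nitrogens. N9 carries a methyl group, N8 stands in the middle with a formal positive charge, and the terminal N6 carries a formal negative charge and no other group. The alkyne `[CH:2]#[C:3]CCOC` ends in C2, which carries one hydrogen. The next carbon, C3, carries a two-carbon chain, and that chain ends at an oxygen with a methyl group on it. Each of the two molecules thus offers one end with a carbon group, N9 and C3, and one end without, N6 and C2.

Written with its labels, the reaction is `C[N:9]=[N+:8]=[N-:6].COCC[C:3]#[CH:2]>>COCC[c:3]1[n:9](C)[n:8][n:6][cH:2]1`.

As drawn, from left to right, this step is a 1,3-dipolar cycloaddition of an azide to an alkyne.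

The drawing of the product `COCC[c:3]1[cH:2][n:6][n:8][n:9]1C` tells which atoms join. N9 is bonded to C3 and N6 to C2, so two bonds form, N9-C3 and N6-C2. The ring that they close holds five atoms: N9, N8, N6, C2 and C3. The methyl group on N9 and the chain on C3 end up on neighbouring ring atoms, and C2 keeps its hydrogen.

Energies lie beyond the drawing, and the path has to be followed to reach them. Unless something else is named, barriers are counted from the complex of the two partners and given in electronic energy, in the gas phase, at B3LYP-D3(BJ)/def2-SVP. The bond orders are of Wiberg's kind, in the IAO basis. The path has a single stage.

Take the two pairs of atoms that the new bonds join, N9 with C3 and N6 with C2. 25% into the stretch of the path in which the bonds change, the electronic energy at B3LYP-D3(BJ)/def2-SVP in the gas phase stands at 19.8 kcal/mol above the complex of the two partners; N9-C3 is 2.27 Å long (bond order 0.20), N6-C2 is 2.20 Å long (0.25).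

Where on the way does the transition state lie? The transition state comes at 31% of the stretch of the path in which the bonds change.

How high is the barrier at that point? The calculation gives a 20.2 kcal/mol barrier at B3LYP-D3(BJ)/def2-SVP in the gas phase, in electronic energy, above the complex of the two partners. Beside it stands a 24.3 kcal/mol barrier at ωB97M-V/def2-TZVP//B3LYP-D3(BJ)/def2-SVP in the gas phase, in electronic energy, above the complex of the two partners.

How far have the two forming bonds come there? The two forming bonds have made 22% of their change in bond order at the transition state, on average: by that measure (under 40% early, over 60% late) it is early; where it lies on the way, in per cent of the stretch, is another measure.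

Now N9 with C3 and N6 with C2 once again, on the other side of the transition state. 75% into the stretch of the path in which the bonds change, the electronic energy at B3LYP-D3(BJ)/def2-SVP in the gas phase stands at 19.0 kcal/mol below the complex of the two partners; N9-C3 is 1.78 Å long (bond order 0.86), N6-C2 is 1.56 Å long (1.05). The path goes on beyond the point at 75% of that stretch: the energy there is still 53.0 kcal/mol above the minimum at the product end of the path. For the step as drawn, the calculation finds a -72.0 kcal/mol reaction energy at B3LYP-D3(BJ)/def2-SVP in the gas phase, in electronic energy, between the minima at the two ends of the path.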